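On seeing the two structures, the forecaster thought of a diene closing onto an alkene that carries an aldehyde group. The forecaster reasoned that the aldehyde group would draw electron density out of the alkene, and that the cyclopropyl group would push density into the diene. The two molecules should then suit each other, and the barrier was expected to lie below that of a pairing lacking such groups. It reasoned further that the chlorine would add somewhat to the pull on the alkene.

How long would the two new bonds be at the saddle point? The forecaster argued that the alkene carbon remote from the aldehyde group would carry the stronger orbital coefficient. The new bond at that carbon was therefore expected to be the shorter one. The other new bond would join two substituted carbons, and the forecaster expected it to stay longer.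

What would the transition state look like? The forecaster pictured one bond advanced and the other still distant, with the diene only partly flattened. It concluded that the transition state would be central.

Now the names of the molecules. In what follows, partner A is `[CH2:8]=[CH:1]/[CH:4]=[CH:6]/C1CC1`, which bears C1, C4, C6 and C8, and partner B is `O=C/[CH:2]=[CH:7]/Cl`, which bears C2 and C7. As drawn, C8-C7 forms and C6-C2 forms, which closes a six-membered ring in `O=C[C@H]1[C@H](Cl)CC=C[C@@H]1C1CC1`. The reacting atoms at the saddle point make a ring of six atoms, in the exo arrangement, with the aldehyde group s-cis to the C2-C7 double bond.

Where does C8-C7 stand? The optimised structure has C8-C7 at 2.01 Å at the transition state. On that distance, the forecast of 2.07 Å for C8-C7 was 0.06 Å too long, which counts as a hit.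

And the bond at the cyclopropyl-bearing carbon? In the same structure one finds C6-C2 at 2.68 Å. The forecast of 2.45 Å for C6-C2 was 0.23 Å too short.

How high is the climb? A word on conventions comes here: what follows is electronic energy with zero-point energy at ωB97M-V/def2-TZVP on geometries from B3LYP-D3(BJ)/def2-SVP in the gas phase wherever nothing else is named, with each barrier counted from the separated molecules. At the geometry level alone the calculation gives a 10.1 kcal/mol barrier in electronic energy above the separated molecules at B3LYP-D3(BJ)/def2-SVP in the gas phase. That figure splits into parts: bending the molecules into shape costs an electronic distortion energy of partner A of 16.4 kcal/mol at B3LYP-D3(BJ)/def2-SVP in the gas phase and an electronic distortion energy of partner B of 14.5 kcal/mol at B3LYP-D3(BJ)/def2-SVP in the gas phase. Set against these stands an electronic interaction energy of -20.9 kcal/mol between the two distorted partners at the transition state at B3LYP-D3(BJ)/def2-SVP in the gas phase. The refined energy comes out as a 19.4 kcal/mol barrier in electronic energy with zero-point energy above the separated molecules at ωB97M-V/def2-TZVP//B3LYP-D3(BJ)/def2-SVP in the gas phase. For this height, the blind forecast of 17.0 kcal/mol for the barrier in electronic energy with zero-point energy above the separated molecules at ωB97M-V/def2-TZVP//B3LYP-D3(BJ)/def2-SVP in the gas phase was 2.4 kcal/mol too low.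

How far along is the bonding at the saddle point? For this question, bond orders are Wiberg bond orders in the IAO basis and charges are IAO charges, at B3LYP-D3(BJ)/def2-SVP. By that count, C8-C7 stands at 48% of its change in bond order at the transition state, and C6-C2 stands at 20% of its change in bond order. On average the two forming bonds stand at 34% of their change in bond order. As to the place of the saddle point on the path, the blind forecast that the transition state would be central does not hold: this is an early transition state.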